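`C[B:3](C)[O:5][CH:6]=[CH2:9].FC[CH:2]=[O:1]`

Two methyl groups on B3 and a fluoromethyl group on C2: that is what sits at the reacting atoms in `C[B:3](C)[O:5][CH:6]=[CH2:9].FC[CH:2]=[O:1]>>C[B:3](C)[O:1][C@@H:2](CF)[CH2:9][CH:6]=[O:5]`. The step drawn here, read from left to right, is an aldol addition of a boron enolate to an aldehyde over a ring of six in which boron passes from the enolate's oxygen to the aldehyde's.

Left side, two molecules. The enolate `[CH2:9]=[CH:6][O:5][B:3](C)C` has B3 bonded to O5, O5 bonded to C6, and C6 double-bonded to C9, a methylene end; C6 carries one hydrogen. The aldehyde `[O:1]=[CH:2]CF` has C2 double-bonded to O1, with one hydrogen on C2, and its fluorine sits on the carbon next to C2. Right side, one open-chain molecule, `C[B:3](C)[O:1][C@@H:2](CF)[CH2:9][CH:6]=[O:5]`. Its new bonds are C9-C2 and B3-O1, and O5-B3 is gone. C6-O5 rises to a double bond, C9-C6 drops to a single bond, and O1-C2 drops to a single bond. C6 is now the carbon of an aldehyde group at the end of the chain, with C9 as a methylene group between it and C2. C2 is a stereocentre as drawn, bearing O1, C9, the fluoromethyl group and a hydrogen.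

The energies are electronic, in the gas phase; by reaction energy is meant the difference between the separate, relaxed molecules of the two sides; one set of geometries, optimised at B3LYP-D3(BJ)/def2-SVP, serves both levels. This step's reaction energy reads -26.8 kcal/mol at B3LYP/def2-SVP and -32.3 kcal/mol at B3LYP-D3(BJ)/def2-SVP: the reaction energy shifts by -5.5 kcal/mol. Within the class, over 54 counted steps, the shift has a median of -5.6 kcal/mol, eight of ten from -7.0 kcal/mol to -2.9 kcal/mol; this step, one of those counted, lies inside that span. For a further step in this class, the class's rule gives that step's reaction energy at B3LYP-D3(BJ)/def2-SVP as the one at B3LYP/def2-SVP less 5.6 kcal/mol, with a margin of 2.7 kcal/mol, as far as that span reaches from the median; the margin is on the shift between the two levels alone, not on how accurate either level is. This step by the rule: -26.8 kcal/mol less 5.6 kcal/mol comes to -32.4 kcal/mol, where B3LYP-D3(BJ)/def2-SVP gives -32.3 kcal/mol; the two values lie 0.1 kcal/mol apart, inside the margin.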